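The reacting atoms form a ring of five atoms at the saddle point of the reaction `N#CC[N:6]=[N+:3]=[N-:5].CCOC(=O)[CH:4]=[C:1](C)C>>CCOC(=O)[C@H:4]1[N:6](CC#N)[N:3]=[N:5][C:1]1(C)C`. As drawn, from left to right, this step is a 1,3-dipolar cycloaddition of an azide to an alkene. In the azide, `N#CC[N:6]=[N+:3]=[N-:5]`, a chain of three nitrogen atoms runs N6, N3, N5; N6 carries a cyanomethyl group, N3 bears the formal positive charge and N5 the formal negative charge. In the alkene, `CCOC(=O)[CH:4]=[C:1](C)C`, a double bond joins C4 to C1; C4 carries one hydrogen and the ester group, and C1 carries two methyl groups. The product, `CCOC(=O)[C@H:4]1[N:6](CC#N)[N:3]=[N:5][C:1]1(C)C`, is drawn as a five-membered ring of N6, N3, N5, C1 and C4. Reading the two sides against each other, two new bonds are needed: N6-C4 forms and N5-C1 forms. C4-C1 drops to a single bond, and N6-N3 drops to a single bond. A double bond is drawn between N3 and N5 on both sides. At the saddle point the carbonyl group on C4 is s-cis: its oxygen lies on the same side of its bond to C4 as the double bond C4-C1.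

How high is the barrier to that saddle point, and what reaction energy separates the two sides? How far do these numbers differ from one level of theory to another? The saddle point and the minima on both sides were optimised at B3LYP-D3(BJ)/def2-SVP, and every other level named here is a single point on those structures. Here the level is B3LYP-D3(BJ)/def2-SVP in the gas phase, energies are told in electronic energy and a barrier is measured from the separated molecules, save where something else is named. For the step as drawn, the calculation gives a 13.9 kcal/mol barrier in electronic energy above the separated molecules at B3LYP-D3(BJ)/def2-SVP in the gas phase. The two sides are separated by a reaction energy that comes to -29.6 kcal/mol in electronic energy between the separate, relaxed molecules of the two sides at B3LYP-D3(BJ)/def2-SVP in the gas phase.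

The next level keeps the functional of the optimisation and replaces the basis set. Its single point brings an 18.6 kcal/mol barrier in electronic energy above the separated molecules at B3LYP-D3(BJ)/def2-TZVP//B3LYP-D3(BJ)/def2-SVP in the gas phase, and beside it stands a reaction energy that comes to -22.4 kcal/mol in electronic energy between the separate, relaxed molecules of the two sides at B3LYP-D3(BJ)/def2-TZVP//B3LYP-D3(BJ)/def2-SVP in the gas phase. From B3LYP-D3(BJ)/def2-SVP to B3LYP-D3(BJ)/def2-TZVP//B3LYP-D3(BJ)/def2-SVP the barrier, counted from the separated molecules, rises by 4.7 kcal/mol; both barriers are in electronic energy in the gas phase.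

Two levels then share a second functional and differ in basis set. The first of this pair yields a 16.9 kcal/mol barrier in electronic energy above the separated molecules at M06-2X/6-31G(d)//B3LYP-D3(BJ)/def2-SVP in the gas phase, along with a reaction energy that comes to -37.3 kcal/mol in electronic energy between the separate, relaxed molecules of the two sides at M06-2X/6-31G(d)//B3LYP-D3(BJ)/def2-SVP in the gas phase. From B3LYP-D3(BJ)/def2-SVP to M06-2X/6-31G(d)//B3LYP-D3(BJ)/def2-SVP the barrier, counted from the separated molecules, rises by 3.0 kcal/mol; both barriers are in electronic energy in the gas phase. The other member of the pair yields a 22.5 kcal/mol barrier in electronic energy above the separated molecules at M06-2X/def2-TZVP//B3LYP-D3(BJ)/def2-SVP in the gas phase, along with a reaction energy that comes to -30.0 kcal/mol in electronic energy between the separate, relaxed molecules of the two sides at M06-2X/def2-TZVP//B3LYP-D3(BJ)/def2-SVP in the gas phase. From B3LYP-D3(BJ)/def2-SVP to M06-2X/def2-TZVP//B3LYP-D3(BJ)/def2-SVP the barrier, counted from the separated molecules, rises by 8.6 kcal/mol; both barriers are in electronic energy in the gas phase.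

Two functionals remain, each taken with the basis set just named. The first of them provides a 17.7 kcal/mol barrier in electronic energy above the separated molecules at PBE0-D3(BJ)/def2-TZVP//B3LYP-D3(BJ)/def2-SVP in the gas phase, and for the two sides a reaction energy that comes to -31.4 kcal/mol in electronic energy between the separate, relaxed molecules of the two sides at PBE0-D3(BJ)/def2-TZVP//B3LYP-D3(BJ)/def2-SVP in the gas phase. From B3LYP-D3(BJ)/def2-SVP to PBE0-D3(BJ)/def2-TZVP//B3LYP-D3(BJ)/def2-SVP the barrier, counted from the separated molecules, rises by 3.8 kcal/mol; both barriers are in electronic energy in the gas phase. The last level provides a 19.9 kcal/mol barrier in electronic energy above the separated molecules at ωB97M-V/def2-TZVP//B3LYP-D3(BJ)/def2-SVP in the gas phase, and for the two sides a reaction energy that comes to -33.8 kcal/mol in electronic energy between the separate, relaxed molecules of the two sides at ωB97M-V/def2-TZVP//B3LYP-D3(BJ)/def2-SVP in the gas phase. From B3LYP-D3(BJ)/def2-SVP to ωB97M-V/def2-TZVP//B3LYP-D3(BJ)/def2-SVP the barrier, counted from the separated molecules, rises by 6.0 kcal/mol; both barriers are in electronic energy in the gas phase.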